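Which bonds change in these two reactions, and what does the calculation make of them?

Let us begin with the bonds that form or break, reading them off the drawings: the first reaction is `C[C@@H:10]1[O:9][C:4](=O)[C@@H:3]1N>>C/[CH:10]=[CH:3]\N.O=[C:4]=[O:9]` and the second reaction is `C[C:1](O)([OH:7])[CH:2](C)[C:11](O)=[O:8]>>C[C:1](O)=[O:7].C[CH:2]=[C:11](O)[OH:8]`.

Take the first reaction on its own. Two bonds break in it, and no new bond forms between atoms that were apart. The drawn reactant has a four-membered ring. Walk round that ring from the carbon with the methyl group: C10, then O9, then C4, then C3, and back to C10. C4 carries the carbonyl oxygen, so C4 and O9 make up an ester group inside the ring. C10 bears the methyl group and one hydrogen, and C3 bears the amino group and one hydrogen.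

The bonds that break are C3-C4 and C10-O9, and these two share no atom. That leaves C10-C3 and C4-O9 as the ring bonds that survive. C10-C3 rises to a double bond. C4-O9 rises to a double bond as well. C4 now stands between two oxygen atoms, O9 being one of them, and that unit is carbon dioxide. C10 and C3 end up in an alkene that keeps the methyl group on C10 and the amino group on C3. Every hydrogen stays on the atom that carried it in the drawing: on the methyl group, on C10, on C3 and on the nitrogen. At the transition state the reacting atoms form a ring of four atoms.

Now the second reaction. Its drawn reactant has no ring: it is an open chain with a branch. The chain runs from a methyl group through C1 and C2 to C11. C1 bears two hydroxyl groups, and one of them is O7 with its hydrogen H7. C2 bears a methyl group and one hydrogen. C11 is the carbon of a carboxylic acid group, with a hydroxyl group and the carbonyl oxygen O8.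

One bond forms here, O8-H7, and two break, O7-H7 and C1-C2. So H7 passes from O7 to O8. The carbon-carbon bond that breaks, C1-C2, joins the carbon with the two hydroxyl groups to the carbon next to the acid group. The other changes are changes of bond order. C1-O7 rises to a double bond, and C1 ends as the carbon of a carboxylic acid, still holding its methyl group and its other hydroxyl group. C11-C2 rises to a double bond. C11-O8 drops to a single bond, and O8, now carrying the former H7, is a hydroxyl group. C11 ends as an alkene carbon bearing two hydroxyl groups. At the transition state the reacting atoms form a ring of six atoms. Round that ring stand H7, O7, C1, C2, C11 and O8.

Now put the two drawings next to each other. In each, a carbon-carbon single bond breaks and a carbon-carbon double bond appears right beside it. In each, the carbon that gives up the carbon-carbon bond ends with a carbon-oxygen double bond. The groups are another matter. The first reaction carries an amino group and an ester group closed into a ring, while the second reaction carries a carboxylic acid group and a carbon with two hydroxyl groups. The reactant of the first reaction holds two oxygen atoms and the reactant of the second holds four. Hydrogens sit on carbon and nitrogen in the first reaction, and on carbon and oxygen in the second. Methyl groups stand in both drawings, and their hydrogens stay in place.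

Set side by side, one or more of the bonds that form or break in the second reaction end at a hydrogen atom, in the first reaction none does; both start from one molecule and end as more than one; the two are paired because their electronic barriers lie within 5.0 kcal/mol, their heavy atoms within three, they share no molecule and are not of one class.

On the left of each arrow stands the reactant as drawn: the ring with its amino group in the first reaction, the open chain with its acid group in the second reaction.

All barriers here stand at ωB97M-V/def2-TZVP on geometries from B3LYP-D3(BJ)/def2-SVP in the gas phase; each barrier is counted from the minimum at the reactant end of the path. A frequency calculation at B3LYP-D3(BJ)/def2-SVP gives the zero-point and thermal terms; the temperature is 298.15 K.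

For the first reaction, in kcal/mol: 39.0 in electronic energy, 36.3 with zero-point energy, 36.5 as an enthalpy, 36.1 as a free energy (harmonic, 1 atm), 36.2 as a free energy (low modes after Grimme, 1 M).

The barrier of the second reaction, kind by kind, in kcal/mol: 40.4 (electronic energy), 36.0 (with zero-point energy), 36.0 (enthalpy), 36.0 (free energy, harmonic, 1 atm), 35.9 (free energy, low modes after Grimme, 1 M).

A move of the standard state from 1 atm to 1 M changes neither free-energy barrier: one species goes in and one saddle point comes out in each reaction. What is left of the last step once the standard state is set aside, +0.1 in the first reaction and -0.1 kcal/mol in the second, is the low modes' treatment after Grimme.

The second reaction's barrier is the higher by 1.4 kcal/mol in electronic energy; in free energy (low modes after Grimme, 1 M) no more than 1.0 kcal/mol lies between the two.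

Zero-point energy changes the first reaction's barrier less the second's by +1.7, the step to enthalpy by +0.2, the step to free energy by -0.4 and the last step by +0.2 kcal/mol: +1.7 kcal/mol in all, from -1.4 kcal/mol in electronic energy to +0.3 kcal/mol in free energy (low modes after Grimme, 1 M); a plus raises the first reaction's barrier against the second's.

Of the four steps zero-point energy moves the gap most; among pairs of this kind (a hydrogen at the changing bonds in one reaction alone; both from one molecule to more than one) chosen as this one is, computed alike, in which one step leads at all, it is that step in 81 of every 100.

Adding zero-point energy moves the second reaction's barrier by -4.4 and the first reaction's by -2.7 kcal/mol: the second reaction's step is the lower.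

In the second reaction O7-H7 breaks, and that bond sits in a hydroxyl group on C1, the carbon that also bears the methyl group and the other hydroxyl group.

As drawn, the first reaction starts with seven bonds to hydrogen, the second with ten.

Above 2,500 cm-1 the first reaction has seven modes in the reactant and seven at the saddle point, the second ten and nine; in both the first count equals the number of bonds to hydrogen atoms; O7-H7, the one bond to hydrogen that breaks in the second reaction, stands beside one such mode that is missing at its saddle point; the first reaction has no bond to hydrogen that breaks and keeps every such mode.

The modes above 2,500 cm-1 move the first reaction's barrier by -0.1 and the second's by -5.1 kcal/mol: the second reaction's part is the lower; all other modes together move the first's by -2.6 and the second's by +0.7 kcal/mol.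

In this pair, as in 82 of 100 of its kind, the lower zero-point step is that of the reaction with a hydrogen among the atoms whose bonds form or break; here every pair of the kind is counted, whichever step leads, and only the two zero-point steps are compared.

The modes above 2,500 cm-1 are the stretches of the bonds to hydrogen; in the second reaction the hydrogen whose bond breaks has no such stretch at the saddle point, and that stretch's zero-point energy comes off the barrier; all other modes together close again 3.3 kcal/mol of the gap of 5.0 kcal/mol that the modes above 2,500 cm-1 put between the two zero-point steps.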